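I start from the drawing: `COC[N:8]=[N+:5]=[N-:1].CCC[C:7](C)=[CH2:6]>>CCC[C@:7]1(C)[N:1]=[N:5][N:8](COC)[CH2:6]1`. N8 carries a methoxymethyl group. N1 is the bare end of the nitrogen chain, and N5 sits between them. C6 is a methylene end. C7 carries a methyl and a propyl group. The step drawn here, read from left to right, is a 1,3-dipolar cycloaddition of an azide to an alkene. Two bonds form: N8-C6 and N1-C7. C6-C7 drops to a single bond, and so does N8-N5. The product ring has five atoms: N1, N5, N8, C6 and C7.

What would a forecaster make of this? The forecaster reasoned that the two partners were poorly matched. It thought the methoxymethyl group would not lower the azide's unoccupied orbital much. The forecaster argued that the alkene had no activating substituent. It judged that N8 on C6 would keep the methoxymethyl group away from the methyl and propyl groups. The forecaster expected a bond to the disubstituted C7 to cost a little. It concluded that the barrier should be clearly higher than for an electron-poor alkene. For the reaction energy, the forecaster reasoned that two new carbon-nitrogen single bonds would replace a carbon-carbon pi bond and one azide pi bond. It judged that the step should end clearly downhill in electronic energy.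

Now I fix the count. Unless something else is named, barriers are counted from the separated molecules and given in electronic energy, in the gas phase, at ωB97M-V/def2-TZVP//B3LYP-D3(BJ)/def2-SVP. The calculation places the saddle point at a 21.5 kcal/mol barrier at ωB97M-V/def2-TZVP//B3LYP-D3(BJ)/def2-SVP in the gas phase, in electronic energy, above the separated molecules. Concerning that height, the blind forecast of 23.0 kcal/mol for the barrier in electronic energy above the separated molecules at ωB97M-V/def2-TZVP//B3LYP-D3(BJ)/def2-SVP in the gas phase lies 1.5 kcal/mol over the calculated value and counts as a hit.

Next I go through the kinds of energy. With zero-point energy in, I note a 22.5 kcal/mol barrier at ωB97M-V/def2-TZVP//B3LYP-D3(BJ)/def2-SVP in the gas phase, in electronic energy with zero-point energy, above the separated molecules. Enthalpy comes next, with a 22.0 kcal/mol barrier at ωB97M-V/def2-TZVP//B3LYP-D3(BJ)/def2-SVP in the gas phase, in enthalpy, above the separated molecules. Free energy brings a 35.7 kcal/mol barrier at ωB97M-V/def2-TZVP//B3LYP-D3(BJ)/def2-SVP in the gas phase, in free energy (harmonic, 1 atm), above the separated molecules. Treating the low modes after Grimme, I write down a 36.2 kcal/mol barrier at ωB97M-V/def2-TZVP//B3LYP-D3(BJ)/def2-SVP in the gas phase, in free energy (low modes after Grimme, 1 atm), above the separated molecules. The standard state of a free energy is the reference concentration at which each species is counted. Changing that reference, I get a 33.8 kcal/mol barrier at ωB97M-V/def2-TZVP//B3LYP-D3(BJ)/def2-SVP in the gas phase, in free energy (harmonic, 1 M), above the separated molecules. With the low modes treated after Grimme as well, the entry is a 34.4 kcal/mol barrier at ωB97M-V/def2-TZVP//B3LYP-D3(BJ)/def2-SVP in the gas phase, in free energy (low modes after Grimme, 1 M), above the separated molecules.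

Now the zero. The two partners can also form a complex, and that complex is a starting point of its own. Counted from the complex of the two partners the barrier in electronic energy at B3LYP-D3(BJ)/def2-SVP in the gas phase is 4.6 kcal/mol higher than counted from the separated molecules. One caution: in a basis of this size each partner borrows the other's basis functions once the two are close, which lowers the complex and the transition state by a few kcal/mol against the separated molecules (basis-set superposition). I return to the pair of levels I began with. Counted that way, the saddle point stands at a 24.8 kcal/mol barrier at ωB97M-V/def2-TZVP//B3LYP-D3(BJ)/def2-SVP in the gas phase, in electronic energy, above the complex of the two partners. The same complex in free energy carries a 29.3 kcal/mol barrier at ωB97M-V/def2-TZVP//B3LYP-D3(BJ)/def2-SVP in the gas phase, in free energy (harmonic, 1 atm), above the complex of the two partners.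

Where does the step lead? The path ends with a reaction energy of -26.3 kcal/mol at ωB97M-V/def2-TZVP//B3LYP-D3(BJ)/def2-SVP in the gas phase, in electronic energy, between the minima at the two ends of the path. The whole reaction has a reaction energy of -34.1 kcal/mol at ωB97M-V/def2-TZVP//B3LYP-D3(BJ)/def2-SVP in the gas phase, in electronic energy, between the separate, relaxed molecules of the two sides. The blind forecast of -30.0 kcal/mol for the reaction energy in electronic energy between the separate, relaxed molecules of the two sides at ωB97M-V/def2-TZVP//B3LYP-D3(BJ)/def2-SVP in the gas phase lies 4.1 kcal/mol over the calculated value.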